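`COC(=O)c1ccc([C@@:4]2(C)[CH2:8][CH:2]=[N:5]2)cc1>>COC(=O)c1ccc(/[C:4](C)=[N:5]/[CH:2]=[CH2:8])cc1`

`CC(=O)O[C@:4]1(C)[CH2:8][CH:2]=[N:5]1>>CC(=O)O/[C:4](C)=[N:5]/[CH:2]=[CH2:8]`

The two reactions drawn here belong to one class: read from left to right, each is a four-electron ring opening of a 1-azetine.

The single change between the two structures is the group on C4: the 4-(methoxycarbonyl)phenyl member carries a benzene ring there, joined through one ring carbon and bearing a methyl ester at the para position, and the acetoxy member carries an acetate group joined through its singly bonded oxygen. Each reactant is a four-membered ring of three carbons and one nitrogen, with one carbon-nitrogen double bond in the ring. Around that ring, C4 is bonded to N5 and to the methylene carbon C8, C8 is bonded to C2, and C2, which bears one hydrogen, is doubly bonded to N5. C4 also carries a methyl group, present in both members. In both reactions C8-C4 breaks, and no bond forms between atoms that are unbonded in the reactant. C8-C2 rises to a double bond, N5-C4 rises to a double bond, and C2-N5 drops to a single bond. The varied group sits directly on C4, an atom that gives up a ring bond, and it remains attached to C4 in the product. Each product is an open chain: a vinyl group on the nitrogen of an imine whose carbon, C4, bears the methyl group and the varied group.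

All barriers here are electronic energies from one level, B3LYP-D3(BJ)/def2-SVP; which barrier is the lower is said only for gaps over 1.0 kcal/mol; the zero of both barriers is the reactant at its lowest located minimum; no structure is optimised anew in the solvent model: the geometries are the gas-phase ones. In the gas phase the calculation gives 31.0 kcal/mol for the 4-(methoxycarbonyl)phenyl member and 28.8 kcal/mol for the acetoxy member: the acetoxy member has the lower barrier, by 2.2 kcal/mol. For the 4-(methoxycarbonyl)phenyl member the barrier in a conductor-like polarizable continuum model of toluene is 31.2 kcal/mol, for the acetoxy member it is 29.5 kcal/mol; the gap is 1.7 kcal/mol, and the lower barrier is the acetoxy member's. The 4-(methoxycarbonyl)phenyl member's barrier moves by +0.2 kcal/mol from the gas phase to the conductor-like model of toluene, the acetoxy member's by +0.7 kcal/mol; the gap, the acetoxy member's barrier less the 4-(methoxycarbonyl)phenyl member's, goes from -2.2 kcal/mol to -1.7 kcal/mol: a move of 0.5 kcal/mol. Across 399 counted pairs of 336 reactions in this class, the sizes of the moves have these medians: 0.2 kcal/mol for a barrier, 0.2 kcal/mol for a gap; for eight of ten gaps the move is 0.5 kcal/mol or less; 266 of the pairs have a gap that is called in the gas phase: in the conductor-like model of toluene the order is kept in 256 of these, turned round in none and too close to call in 10; the count takes in this pair too. As for a further pair of this class, the gap in the gas phase carries over to the conductor-like model of toluene as it is, within 0.5 kcal/mol in eight cases of ten; a barrier's own median move, 0.2 kcal/mol, does not exceed a gap's 0.2 kcal/mol; these numbers leave aside how near the continuum model comes to the truth. Worked on this pair: a move of 0.5 kcal/mol, within the allowance of 0.5 kcal/mol; the acetoxy member has the lower barrier in the gas phase and in the conductor-like model of toluene alike: the order holds.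

How often such an estimate holds was counted on some computed cases of the class; for further cases it may hold less often.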